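`O=[C:7](O)[O:2][C:3]1(O)C[NH:5]1`

Three bonds carry this rearrangement: N5-C7 forms, while C7-O2 breaks and N5-C3 breaks. The reactant `O=[C:7](O)[O:2][C:3]1(O)C[NH:5]1` holds a ring of three atoms made of N5, C3 and a methylene carbon. C3 also bears a hydroxyl group and the oxygen O2, and O2 is joined to the carboxyl carbon C7. The product `O=[C:7](O)[NH:5]C[C:3](O)=[O:2]` is an open chain in which C7 is attached to N5, the methylene group links N5 to C3, and C3 has become the carbon of a carboxylic acid group. C3-O2, drawn single in the reactant, rises to a double bond in the product. In the whole reaction, `O=[C:7](O)[O:2][C:3]1(O)C[NH:5]1>>O=[C:7](O)[NH:5]C[C:3](O)=[O:2]`, the carboxyl group thus passes from oxygen to nitrogen and the small ring opens in the same step. N5, C7, O2 and C3 are the reacting atoms, and at the transition state they form a ring of four atoms.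

The drawn structures leave several matters open. Does the path run through one stage or through several? Where on it does the transition state lie? How far has each of the three bonds come there, and how high is the barrier?

Two conventions are needed for what comes next. Throughout, the charges are IAO charges and the bond orders are of Wiberg's kind, in the IAO basis. Likewise, energies are given in electronic energy at B3LYP-D3(BJ)/def2-SVP in the gas phase, unless something else is named, and a barrier is counted from the minimum at the reactant end of the path.

On the shape of the path, the calculation finds that the path has a single stage. As to the location of its top, the transition state lies at 49% of the stretch of the path in which the bonds change, and judged by how far the bond changes have come, the transition state is central. The place to look at in the molecule is the ring of four reacting atoms, with the carboxyl carbon C7 held between N5 and O2 and with the ring bond from N5 to C3 still to be judged: 49% into the stretch of the path in which the bonds change, the electronic energy at B3LYP-D3(BJ)/def2-SVP in the gas phase stands at 33.1 kcal/mol above the minimum at the reactant end of the path; N5-C7 is 1.66 Å long (bond order 0.62), C7-O2 is 1.67 Å long (0.53), N5-C3 is 1.56 Å long (0.70).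

How do the bonds compare with one another at this point? For the two bonds at the carboxyl carbon, at the transition state, N5-C7 and C7-O2 are about equally far along. For the two bonds at nitrogen, N5-C7 is further along than N5-C3 at the transition state. The progress of each bond along the path can also be given separately: N5-C7 reaches half of its change at 47% of the stretch of the path in which the bonds change, C7-O2 reaches half of its change at 50% of that stretch, and N5-C3 reaches half of its change at 60% of that stretch.

The height of the path's top corresponds to a 33.1 kcal/mol barrier in electronic energy above the minimum at the reactant end of the path at B3LYP-D3(BJ)/def2-SVP in the gas phase. A single-point evaluation on the same geometries yields a 33.1 kcal/mol barrier in electronic energy above the minimum at the reactant end of the path at ωB97M-V/def2-TZVP//B3LYP-D3(BJ)/def2-SVP in the gas phase.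

What remains to be inspected is the product end, where the questions are whether C7 is settled on nitrogen and what is left of the contacts from C7 to O2 and from N5 to C3: 99% into the stretch of the path in which the bonds change, the electronic energy at B3LYP-D3(BJ)/def2-SVP in the gas phase stands at 22.0 kcal/mol below the minimum at the reactant end of the path; N5-C7 is 1.40 Å long (bond order 1.05), C7-O2 is 2.37 Å long (0.02), N5-C3 is 2.15 Å long (0.07).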